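`C[Si](C)(C)C[C:9]([S:6][CH2:2][CH:7]=[CH2:3])=[CH2:8]`

Six atoms make up the ring in which the bonds change: S6, C2, C7, C3, C8 and C9. In the reactant `C[Si](C)(C)C[C:9]([S:6][CH2:2][CH:7]=[CH2:3])=[CH2:8]` five bonds already link them in a chain, from C3 through C7, C2, S6 and C9 to C8. The two methylene ends, C3 and C8, are the only neighbours in that ring with no bond between them. C9 also carries the methylene group that holds the trimethylsilyl group, and this side chain stands outside the ring.

What has to happen to reach `C[Si](C)(C)C[C:9](=[S:6])[CH2:8][CH2:3][CH:7]=[CH2:2]`? C8-C3 forms and S6-C2 breaks. C9-S6 rises to a double bond, and so does C2-C7. C8-C9 drops to a single bond, and C7-C3 does likewise. At the saddle point the six reacting atoms close into a ring with the shape of a chair.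

How high is the barrier of this step? A figure says nothing until its convention is fixed, and here energies are given in electronic energy at ωB97M-V/def2-TZVP//B3LYP-D3(BJ)/def2-SVP in the gas phase, unless something else is named, and a barrier is counted from the reactant at its lowest located minimum. For this rearrangement the calculation gives a barrier in electronic energy above the reactant at its lowest located minimum at ωB97M-V/def2-TZVP//B3LYP-D3(BJ)/def2-SVP in the gas phase that comes to 25.6 kcal/mol.

What do other levels make of the very same geometries? Set side by side, the barrier in electronic energy above the reactant at its lowest located minimum in the gas phase, always with the saddle point and the minima on both sides as optimised at B3LYP-D3(BJ)/def2-SVP, comes to 19.4 kcal/mol at B3LYP-D3(BJ)/def2-SVP, 18.6 kcal/mol at B3LYP/6-31G(d), 24.9 kcal/mol at ωB97X-D/6-311+G(d,p) and 25.6 kcal/mol at ωB97M-V/def2-TZVP.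

How does each stand against the level that supplied the geometry? For one of them, going from B3LYP-D3(BJ)/def2-SVP to B3LYP/6-31G(d)//B3LYP-D3(BJ)/def2-SVP, in electronic energy in the gas phase, moves the barrier, counted from the reactant at its lowest located minimum, by 0.8 kcal/mol, which counts as about the same. For another, going from B3LYP-D3(BJ)/def2-SVP to ωB97X-D/6-311+G(d,p)//B3LYP-D3(BJ)/def2-SVP, in electronic energy in the gas phase, raises the barrier, counted from the reactant at its lowest located minimum, by 5.4 kcal/mol.

What does a surrounding medium do to the same saddle point? With the geometries kept as they are, going from the gas phase to a conductor-like polarizable continuum model of toluene at B3LYP-D3(BJ)/def2-SVP, in electronic energy, moves the barrier, counted from the reactant at its lowest located minimum, by 0.3 kcal/mol, which counts as about the same. In the other model of that solvent, going from the gas phase to the SMD (solvation model based on density) continuum model of toluene at B3LYP-D3(BJ)/def2-SVP, in electronic energy, lowers the barrier, counted from the reactant at its lowest located minimum, by 1.1 kcal/mol. For acetonitrile, going from the gas phase to a conductor-like polarizable continuum model of acetonitrile at B3LYP-D3(BJ)/def2-SVP, in electronic energy, moves the barrier, counted from the reactant at its lowest located minimum, by 0.6 kcal/mol, which counts as about the same.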